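Drawn out, the reaction is `CCC[NH2+:5][C@@]([C@@H]1[C@H]([C@H]([C@@H](NC1)NC(=O)C(F)(F)F)O)N/C(N)=N/[H])([O-:2])OCC(F)(F)F.c1cc[nH:3][c:7](=[O:9])c1>>[C@H]1(O)[C@@H](NC[C@H]([C@]([NH:5]CCC)([OH:2])OCC(F)(F)F)[C@H]1N/C(N)=N/[H])NC(C(F)(F)F)=O.c1[n:3][c:7]([OH:9])ccc1`. At first sight the forecaster thought that the pyridone should work on two sites of the substrate at once, as a catalyst with two functions. Its ring nitrogen N3 would give H3 to O2, and its carbonyl oxygen O9 would take H5 from N5. The two transfers would run around one cyclic array of contacts.

The drawing itself shows one carbon of the substrate carrying O2, N5 and the trifluoroethoxy group, with the formal negative charge on O2 and the formal positive charge on N5. Across the reaction O2-H3 and H5-O9 form, and N5-H5 and N3-H3 break.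

The forecaster reasoned that separated charges on atoms bound to the same carbon should be very costly in the gas phase. Removing them should release far more energy than the pyridone would need to reach its hydroxy tautomer, which the forecaster mistook for the less favoured form, though in the gas phase it is slightly the more stable. The step should therefore be strongly downhill, and the transition state should come early and lie low. The reactant was expected to hold both protons in short, strong contacts, with O2 pulling on H3 and H5 reaching toward O9. The trifluoroethoxy group should lower the basicity of O2 slightly and leave it a powerful acceptor. The barrier should therefore be low, and zero-point and thermal effects should erode it further.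

The two transfers were expected to be concerted but asynchronous. The forecaster argued that the strongly basic O2 should pull hardest, which would make H3 the proton most advanced at the transition state and leave N3-H3 clearly stretched. H5 should have moved less, because O9 should become a good acceptor only once the ring nitrogen had lost its proton. N5-H5 should be only slightly stretched, although the strong contact should lengthen it somewhat in the reactant.

The change drawn is a proton relay through 2-pyridone that turns a zwitterionic tetrahedral adduct into the neutral form.

Behind the energies and structures stands OrbMol v2, a neural network potential.

Throughout, energies are gas-phase free energy (298 K, 1 atm, low modes treated after Grimme), counted from the minimum at the start of the path; at the start of the path the molecules lie together as one complex.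

For the step as a whole there is a reaction energy that comes to -0.4 kcal/mol between the two end minima, the products staying together as one complex. At this level, and between these minima, the step is less downhill than the forecaster expected. Over the saddle point the computation gives a 1.4 kcal/mol barrier. The blind forecast of 2.5 kcal/mol for the barrier was 1.1 kcal/mol too high. One arrangement and conformer of the partners was followed, and a lower one may exist.

Now the geometry of the new bonds. The computed saddle point has O2-H3 measuring 1.15 Å at the saddle and H5-O9 measuring 1.57 Å in the transition state. Next come O2-H3 measuring 0.99 Å at the end of the path and H5-O9 measuring 1.01 Å at the end of the path.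

The Wiberg bond orders come from GFN2-xTB. For the bonds that form, the computed structure has O2-H3 with a bond order of 0.51 in the transition state and H5-O9 with a bond order of 0.15. For the bonds that break, it has N5-H5 with a bond order of 0.74 and N3-H3 with a bond order of 0.35. The carbonyl group of the pyridone appears as O9-C7 with a bond order of 1.40.

The ammonium nitrogen of the substrate shows an N5-H5 distance of 1.04 Å at the reactant end of the path and N5-H5 measuring 1.08 Å at the transition state. The guess of 1.13 Å for N5-H5 was 0.05 Å too long. The ring nitrogen of the pyridone shows an N3-H3 distance of 1.05 Å at the reactant end and N3-H3 measuring 1.36 Å in the transition structure. The forecast of 1.25 Å for N3-H3 was 0.11 Å too short. The potential stands in for ωB97M-V/def2-TZVPD. A shift fitted to DFT on steps of this kind lowered the energy of the saddle point by three tenths of a kcal/mol.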